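`COC(=O)[C:7](CO)=[CH2:6].FC(F)(F)[C:5](=[O:10])[O:2][OH:1]`

Let us start with what is drawn on the board. C7 carries the ester group and a hydroxymethyl group, and C6 is a methylene end joined to C7 by the double bond. In the other partner, C5 bears the trifluoromethyl group, a double bond to O10 and a single bond to O2; O2 is joined to O1, and O1 holds H1. We write the step out in full: `COC(=O)[C:7](CO)=[CH2:6].FC(F)(F)[C:5](=[O:10])[O:2][OH:1]>>COC(=O)[C@:7]1(CO)[CH2:6][O:1]1.FC(F)(F)[C:5]([OH:10])=[O:2]`. The step drawn here, read from left to right, is an epoxidation of an alkene by a peracid (the Prilezhaev reaction).

Reading the two sides against each other, three bonds form, C6-O1, C7-O1 and H1-O10, and two break, O1-H1 and O1-O2. C6-C7 drops to a single bond, O2-C5 rises to a double bond, and C5-O10 drops to a single bond.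

What should one expect from these structures? The forecaster reasoned that the ester group would leave the alkene poor in electrons and that this would raise the barrier against a peracid oxygen acting as an electrophile. It thought the trifluoromethyl group would partly compensate by making O1 a stronger electrophile. The forecaster judged the barrier by balancing these two effects. The forecaster argued that the proton transfer and the cleavage of O1-O2 would be coupled and would lead the process. The forecaster concluded that O1-O2 would change before C6-O1 and that the new carbon-oxygen bonds would follow that scission. The forecaster pictured a central transition state with O1-O2 stretched and H1 still on O1. It expected one stage with no hidden intermediate.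

Now we walk the path from the reactant end. Unless the sentence names something else, read every energy as electronic energy at B3LYP-D3(BJ)/def2-SVP in the gas phase and every barrier as measured from the complex of the two partners. The charges are IAO charges and the bond orders are of Wiberg's kind, in the IAO basis. For the bonds around O1 and H1, 3% of the way along the stretch of the path in which the bonds change, the electronic energy at B3LYP-D3(BJ)/def2-SVP in the gas phase lies 11.2 kcal/mol above the complex of the two partners; C6-O1 measures 2.40 Å (bond order 0.07), C7-O1 measures 2.45 Å (0.05), H1-O10 measures 1.82 Å (0.08), O1-H1 measures 0.99 Å (0.76), O1-O2 measures 1.51 Å (0.88).

Where does the transition state lie? The transition state comes at 33% of the stretch of the path in which the bonds change. The blind forecast that the transition state would be central does not hold: early or late is judged here by the bond orders: on average the several forming and breaking bonds have come 24% of their way at the transition state (early under 40%, late over 60%), which makes it early; the place on the way, in per cent of the stretch, is a second measure.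

How high is that saddle point? The calculation gives a barrier of 25.6 kcal/mol at ωB97M-V/def2-TZVP//B3LYP-D3(BJ)/def2-SVP in the gas phase, in electronic energy, above the complex of the two partners. Beside it stands a barrier of 17.5 kcal/mol at B3LYP-D3(BJ)/def2-SVP in the gas phase, in electronic energy, above the complex of the two partners. The blind forecast of 17.0 kcal/mol for the barrier in electronic energy above the complex of the two partners at B3LYP-D3(BJ)/def2-SVP in the gas phase proved 0.5 kcal/mol too low, which counts as a hit.

Do the bonds change together or one after the other? Along the path O1-O2 changes before H1-O10. For H1, along the path O1-H1 and H1-O10 change together. On the sequence of the heavy atoms, the blind forecast that O1-O2 would change before C6-O1 along the path has the numbers leaning its way: the bond orders put O1-O2 ahead, though not by enough on every measure for a firm call. As to the form of the profile, the forecast that the path would run in one stage holds: the path has a single stage.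

We go back to the bonds around O1 and H1, where 73% of the way along the stretch of the path in which the bonds change, the electronic energy at B3LYP-D3(BJ)/def2-SVP in the gas phase lies 1.1 kcal/mol above the complex of the two partners; C6-O1 measures 1.62 Å (bond order 0.77), C7-O1 measures 1.81 Å (0.58), H1-O10 measures 1.60 Å (0.22), O1-H1 measures 1.08 Å (0.62), O1-O2 measures 2.19 Å (0.11). The forecast that the proton transfer would share the lead with the cleavage of O1-O2 does not hold: the proton lags behind.

From the point at 73% of that stretch the energy has 58.1 kcal/mol yet to fall to the minimum at the product end of the path. The step comes out with a -57.0 kcal/mol reaction energy at B3LYP-D3(BJ)/def2-SVP in the gas phase, in electronic energy, between the minima at the two ends of the path.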